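The two partners are `C=CC` and `[H]/N=C/C=C=O`, and the labelled reaction is `C=[CH:9]C.[H]/[N:4]=[CH:6]/[CH:10]=[C:2]=[O:7]>>C=[C:9](C)[C:2](=[O:7])/[CH:10]=[CH:6]\[NH2:4]`. In the alkene, C9 is the inner carbon of the double bond: it carries the methyl group, the methylene end and the hydrogen H9. In the other partner, C2 is the central carbon of a cumulated unit, bonded to the oxygen O7 on one side and to C10 on the other. From C10 the chain goes on through C6 to the nitrogen N4, which bears one hydrogen of its own. The product `C=[C:9](C)[C:2](=[O:7])/[CH:10]=[CH:6]\[NH2:4]` shows what has to happen. C2-C9 forms, N4-H9 forms, and C9-H9 breaks. Within the chain, N4-C6 drops to a single bond, C10-C6 rises to a double bond, and C2-C10 drops to a single bond. The atoms C9, H9, N4, C6, C10 and C2 make up the six-membered ring of the transition state, while O7 lies outside it.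

From the structures alone, a forecaster expected a single cyclic event of carbon-carbon bonding and hydrogen transfer. The forecaster reasoned that a hydrogen on a double-bond carbon is strongly bound and poorly placed for such a transfer. It reasoned that attack at the substituted carbon of the alkene would lack the usual stabilisation of positive charge, so the barrier was expected to exceed that of an ordinary reaction of this type. The forecaster thought that the electrophilic character of C2 and the conjugated chain would offset part of this. The forecaster argued that the nitrogen should be only weakly basic until negative charge had built up through the chain, so the carbon-carbon bond should form first and the hydrogen should move afterwards. The transition state was expected to lie midway, and the path was expected to run in two stages through one transition state.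

Two conventions come before the numbers: what follows is electronic energy at B3LYP-D3(BJ)/def2-SVP in the gas phase wherever nothing else is named, with each barrier counted from the complex of the two partners, and bond orders are Wiberg bond orders in the IAO basis. At the reactant end of the path the things to look at are the gap between the two carbons and the place of H9 between C9 and N4: at 1% of the stretch of the path in which the bonds change the electronic energy at B3LYP-D3(BJ)/def2-SVP in the gas phase is 9.1 kcal/mol above the complex of the two partners, with C2-C9 at 2.63 Å (bond order 0.04), N4-H9 at 1.91 Å (0.06), C9-H9 at 1.10 Å (0.87). The same three contacts are worth reading again at the top of the profile, where at 61% of that stretch the energy is 26.9 kcal/mol, with C2-C9 at 2.00 Å (bond order 0.42), N4-H9 at 1.43 Å (0.33), C9-H9 at 1.27 Å (0.53). The climb comes out as a barrier of 26.9 kcal/mol in electronic energy above the complex of the two partners at B3LYP-D3(BJ)/def2-SVP in the gas phase. Single-point energies on the same geometries yield a barrier of 35.4 kcal/mol in electronic energy above the complex of the two partners at ωB97M-V/def2-TZVP//B3LYP-D3(BJ)/def2-SVP in the gas phase. As to height, the blind forecast of 38.0 kcal/mol for the barrier in electronic energy above the complex of the two partners at B3LYP-D3(BJ)/def2-SVP in the gas phase lies 11.1 kcal/mol over the calculated value.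

Where on the path does the top lie? The blind forecast that the transition state would be central holds: judged by how far the bond changes have come, the transition state is central. For the two bonds to the migrating hydrogen, the computed bond orders show that along the path C9-H9 and N4-H9 change together. Regarding the carbon-carbon bond and the hydrogen's departure, the blind forecast that C2-C9 would change before C9-H9 along the path stays open: the calculation does not settle it. The forecast that the path would run in two stages does not hold: the path has a single stage.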